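`O=[C:2]=[CH:9]Cl.c1csc([CH:7]=[O:6])c1>>O=[C:2]1[C@H:9](Cl)[C@H:7](c2cccs2)[O:6]1`

`O=[C:2]=[CH:9]Br.c1csc([CH:7]=[O:6])c1>>O=[C:2]1[C@@H:9](Br)[C@@H:7](c2cccs2)[O:6]1`

As drawn, from left to right, either reaction is a [2+2] cycloaddition of a ketene with a carbonyl compound to a beta-lactone.

One change separates the two: the chloro member carries a chlorine on C9 of the ketene, and the bromo member carries a bromine on that atom. Everything else in the drawings is shared, except that the products are drawn with mirror-image configurations at C7 and C9; the hand drawn is arbitrary, as each reaction gives both enantiomers. In each ketene, C9 bears the halogen and one hydrogen and is double-bonded to C2, and C2 is double-bonded to the terminal oxygen. The partner in both members is an aldehyde on a thiophene ring: C7 is the aldehyde carbon, attached to the ring carbon next to sulfur, and O6 is its oxygen. Two bonds form: C9-C7 joins the halogen-bearing ketene carbon to the aldehyde carbon, and C2-O6 joins the central ketene carbon to the aldehyde oxygen. C9-C2 drops to a single bond, and C7-O6 drops to a single bond. The changed group stands directly on C9, an atom that gains a bond, and it stays there in the product. Each product is a four-membered lactone ring. Going round it, C2 carries the carbonyl oxygen and binds O6, O6 binds C7, C7 carries the thiophene ring and a hydrogen, and C9 carries the halogen and a hydrogen and closes back to C2.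

The kind of energy and the level stay the same throughout: electronic energy, at B3LYP-D3(BJ)/def2-SVP; either member's barrier starts from the separated molecules; the energies in both media rest on the geometries optimised in the gas phase; which barrier is the lower is said only for gaps over 1.0 kcal/mol.

The chloro member's barrier stands at 11.4 kcal/mol and the bromo member's at 13.0 kcal/mol in the gas phase; the chloro member's is the lower by 1.6 kcal/mol.

In a conductor-like polarizable continuum model of toluene the barrier is 11.1 kcal/mol for the chloro member and 12.7 kcal/mol for the bromo member: the two lie 1.6 kcal/mol apart, and the chloro member has the lower barrier.

Going from the gas phase to the conductor-like model of toluene, the barrier of the chloro member moves by -0.3 kcal/mol, that of the bromo member by -0.3 kcal/mol: taken as the bromo member's barrier less the chloro member's, the gap is +1.6 kcal/mol before the change and after, the same to the tenth.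

For the 458 pairs counted in this class, which 356 reactions make up, the sizes of the moves have these medians: 0.5 kcal/mol for a barrier, 0.3 kcal/mol for a gap; for eight of ten gaps the move is 0.7 kcal/mol or less; among the 335 pairs with a called gap in the gas phase the order is the same in the conductor-like model of toluene for 318, the other way round for none and too close to call for 17; the count takes in this pair too.

Turning to a further pair of the class, take the gap in the gas phase as the estimate of the gap in the conductor-like model of toluene, usually to within 0.7 kcal/mol; the barriers themselves move somewhat further: 0.5 kcal/mol in the median against 0.3 kcal/mol, less than twice as far; what is counted is what the change of medium does to a pair's gap, not the error of the continuum model.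

This pair's own move of the gap, 0.0 kcal/mol, lies within the 0.7 kcal/mol that covers eight cases of ten; the order of the two holds, with the chloro member the lower in the gas phase as in the conductor-like model of toluene.

How often such an estimate holds was counted on some computed cases of the class; for further cases it may hold less often.

Outside that comparison, on the same geometries, the more reliable ωB97M-V/def2-TZVP gives gas-phase barriers of 19.0 kcal/mol for the chloro member and 20.6 kcal/mol for the bromo member.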